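`c1c(c(ccc1)N/[N:4]=[C:5](\C(C)=O)[C:7]([NH:1][c:3]1nc(s[c:6]1C(=O)OC)C)=[O:2])C(O)=O`

The bond that turns is C7-N1, the link between the amide carbon and the nitrogen that bears H1 and, through C3, a five-membered ring holding sulfur and nitrogen. The molecule is `c1c(c(ccc1)N/[N:4]=[C:5](\C(C)=O)[C:7]([NH:1][c:3]1nc(s[c:6]1C(=O)OC)C)=[O:2])C(O)=O`. The step is a rotation about the bond from carbon to nitrogen in an N-aryl amide. On the acyl side C7 bears O2 and C5, and C5 carries an acetyl group and is double-bonded to N4, the near nitrogen of a hydrazone whose far nitrogen holds a benzoic acid ring. In the five-membered ring, C6 stands beside C3 and carries a methyl ester. The energies and structures were computed with the neural network potential OrbMol v2.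

The forecaster, given only the drawing and the motion, began from the start form, with C3 beside O2 and H1 pointing toward the hydrazone side, and reasoned that H1 could touch N4 and perhaps the ester carbonyl on C6, leaving this form well stabilised. Turning the bond, the forecaster argued, broke the overlap of the nitrogen lone pair with the carbonyl, a costly loss in an ordinary secondary amide. The electron-poor ring competed for that lone pair, which, in the forecaster's view, weakened the amide resonance and trimmed the cost. Against this, the forecaster noted that the turned form gave up the contacts of H1 with nothing in the gas phase to replace them, though the lone pair could shift partly into the ring and, the forecaster mistakenly supposed, O2 could keep a hydrazone hydrogen bond; as drawn, the hydrazone N-H lies on the acetyl side and cannot reach O2. The end form, with H1 beside O2, was judged to lie above the start, with the ring crowding the hydrazone side. The forecaster therefore settled on a barrier somewhat below the ordinary amide cost and on a bond stretching toward a single bond at the transition state.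

The potential was built to copy ωB97M-V in def2-TZVPD. Its numbers for this molecule follow, read along the path from the start through the saddle point to the end. The zero is the starting form, in gas-phase electronic energy. On that scale the path involves a climb of 9.0 kcal/mol to the saddle point. One initial conformer stands behind the barrier. The guess for the barrier, 18.0 kcal/mol, lay 9.0 kcal/mol too high. End minus start comes to 0.6 kcal/mol, and the two count as level. C7-N1 moves from 1.38 Å through 1.44 Å at the transition state to 1.39 Å. The forecast of 1.43 Å for the axis at the saddle point proved 0.01 Å too short. The atoms flanking the turning bond come next. The side of O2 is held by C3 at the start and by H1 at the end, and at the transition state C3 and H1 straddle the carbonyl plane and lean away from O2. At the start the torsion O2-C7-N1-H1 is about 180°, at the transition state 119°, at the end about 20°, and at the saddle point the torsion O2-C7-N1-C3 comes to -103°; it is about 0° at the start and about -170° at the end. At the transition state the sum of the three bond angles at N1 comes to about 345°; it is 360° at the start and 359° at the end. At the saddle point the departure from flat about C3-N1 comes to about 25°; it is about 5° at the start and about 30° at the end. At the start C7-O2 is 1.21 Å, at the transition state 1.20 Å, at the end 1.21 Å. H1···N4 goes from 2.2 Å at the start to 2.6 Å in the transition structure and to 3.6 Å at the end. The group joined through C7-C5 turns as well: at the start the departure from flat about C7-C5 is about 10°, at the saddle point about 0°, at the end about 35°. Just one of the two paths over the top was calculated.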